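`C[Si](C)(C)CC[S:2][O:4][CH2:9][C:7]#[CH:5]`

As drawn, S2 of the reactant carries two groups: a chain of two methylene carbons ending in a silicon atom with three methyl groups, and O4. O4 in turn bears the methylene carbon C9, and C9 is joined to C7, one end of a carbon-carbon triple bond whose other end, C5, carries a single hydrogen. The reaction is `C[Si](C)(C)CC[S:2][O:4][CH2:9][C:7]#[CH:5]>>C[Si](C)(C)CC[S@:2]([CH:5]=[C:7]=[CH2:9])=[O:4]`. As drawn, from left to right, this step is a [2,3]-sigmatropic rearrangement of a propargylic sulfenate to an allenyl sulfoxide.

In the reactant, S2 holds two single bonds, one to O4 and one to the methylene carbon of the silicon-bearing chain. O4 also holds two single bonds, to S2 and to C9. C9 bears two hydrogens, C7 bears none, and C5 bears one. The silicon atom stands two carbons away from S2, and neither of those two carbons is a reacting atom. Five bonds change between the two structures. One bond forms and one breaks, and the other three keep their partners and change order. The bond that breaks is C9-O4, which parts the oxygen from the methylene carbon. The bond that forms is C5-S2, which joins sulfur to the alkyne carbon that carries the hydrogen. At the saddle point, S2, O4, C9, C7 and C5 make up a ring of five atoms. In the product, O4-S2 has become a double bond and O4 is a terminal oxygen on sulfur. C5-C7 drops from a triple to a double bond and C7-C9 rises to a double bond, which makes C5, C7 and C9 an allene with C7 at its centre and C9 as its terminal methylene. S2 is drawn with a defined configuration.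

Counted from the reactant at its lowest located minimum: electronic energies, gas phase, geometries from B3LYP-D3(BJ)/def2-SVP throughout. From B3LYP/def2-SVP to B3LYP-D3(BJ)/def2-SVP this step's barrier goes from 23.1 kcal/mol to 22.0 kcal/mol: by -1.1 kcal/mol. Over 65 steps of the class, computed alike, that change has a median of -2.3 kcal/mol; its middle eight tenths run from -4.0 kcal/mol to -0.8 kcal/mol: this step lies inside that span. A next step of this class computed alike: its barrier at B3LYP/def2-SVP plus the class's median, give or take 1.7 kcal/mol, is what to expect at B3LYP-D3(BJ)/def2-SVP: it held in eight of ten or more of these steps. On this step itself 23.1 kcal/mol with the median added gives 20.8 kcal/mol, 1.2 kcal/mol from the 22.0 kcal/mol at B3LYP-D3(BJ)/def2-SVP: within that allowance; without the median added the miss is 1.1 kcal/mol; this step is itself among the 65 steps counted.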